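Notes to self on the step `[CH2:6]=[CH2:1].N=[C:3]=[C:8]=[CH2:9]>>[H]/N=[C:3](/[C:8]#[CH:9])[CH2:1][CH3:6]`. The forecaster thought at once of a hydrogen shift coupled to carbon-carbon bond making, all within one ring of reacting atoms. As drawn, C1-C3 forms, C6-H9 forms and C9-H9 breaks. The nitrogen keeps its place on C3 throughout. For names, partner A is `[CH2:9]=[C:8]=[C:3]=N`, which bears H9, C3, C8 and C9, and partner B is `[CH2:6]=[CH2:1]`, which bears C1 and C6.

Here is the reasoning before any number. The forecaster reasoned that partner B carries nothing that would make it receptive to attack, so the barrier should be high compared with activated cases. The forecaster argued that trading pi bonds for sigma bonds should release much energy, and that this should pull the transition state toward the reactant side. It reasoned that moving a hydrogen between two carbons would keep the transfer near its midpoint. Weighing the two, the forecaster concluded that the transition state would be central. For the geometry the forecaster pictured the new carbon-carbon contact as still long, since attack on a linear carbon should begin at long range while that carbon bends. The hydrogen was expected to sit between its old and its new carbon.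

Now the calculation, geometry before energy. The reacting atoms form a ring of six atoms at the saddle point, and the path runs in one stage. The optimised structure has a C6-H9 distance of 1.51 Å at the transition state, against a C6-H9 distance of 1.10 Å at the product end of the path. On this length, the blind forecast of 1.40 Å for C6-H9 at the transition state is 0.11 Å shorter than the calculated value and counts as a hit. The old bond to that hydrogen shows a C9-H9 distance of 1.25 Å, starting from a C9-H9 distance of 1.10 Å at the reactant end of the path. The carbon-carbon contact comes out as a C1-C3 distance of 2.01 Å at the transition state, and it ends as a C1-C3 distance of 1.52 Å at the product end of the path. The blind forecast of 2.20 Å for C1-C3 at the transition state is 0.19 Å longer than the calculated value.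

What moves in the reactive mode? The saddle point carries a single imaginary frequency of 801i cm-1. In that mode, of the stretching of the three forming and breaking bonds in the imaginary mode, C6-H9 makes up 57%, and of the stretching of the three forming and breaking bonds in the imaginary mode, C9-H9 makes up 32%. For the heavy-atom contact, of the stretching of the three forming and breaking bonds in the imaginary mode, C1-C3 makes up 11%.

Energy next, and the convention needs stating once: unless something else is named, an energy here is an electronic energy at M06-2X/def2-TZVP on geometries from B3LYP-D3(BJ)/def2-SVP in the gas phase, and a barrier is counted from the complex of the two partners. The climb is a barrier in electronic energy above the complex of the two partners at M06-2X/def2-TZVP//B3LYP-D3(BJ)/def2-SVP in the gas phase that comes to 28.6 kcal/mol. As to that height, the blind forecast of 30.0 kcal/mol for the barrier in electronic energy above the complex of the two partners at M06-2X/def2-TZVP//B3LYP-D3(BJ)/def2-SVP in the gas phase lies 1.4 kcal/mol over the calculated value and counts as a hit. The far side of the path gives a -32.7 kcal/mol reaction energy in electronic energy between the minima at the two ends of the path at M06-2X/def2-TZVP//B3LYP-D3(BJ)/def2-SVP in the gas phase.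

Last question: how far have the bonds come at the saddle point? A note on definitions: bond orders are Wiberg bond orders in the IAO basis and charges are IAO charges, at B3LYP-D3(BJ)/def2-SVP. Bond by bond, C1-C3 has made 47% of its change in bond order at the transition state, while C9-H9 has made 37% of its change in bond order. For the hydrogen's new bond, C6-H9 has made 35% of its change in bond order. The calculation also finds that C9-H9 and C6-H9 are about equally far along at the transition state. Across the set, the three forming and breaking bonds have made 40% of their change in bond order on average at the transition state. Regarding the position of the saddle point along the path, the blind forecast that the transition state would be central does not hold: this is an early transition state.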